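The bonds that have to be made and broken carry their atom labels in the reaction as drawn: `C[NH:5][C:1](=O)[CH:4](N)N>>N[CH2:4]N.C[N:5]=[C:1]=O`. In this step a carbon-hydrogen bond forms, a carbon-carbon bond breaks, a hydrogen-nitrogen bond breaks and a carbon-nitrogen single bond becomes a double bond; the steps of its class, steps that start from one molecule, taken from two public data sets and computed anew, all share this pattern of bonds between the same elements. The class takes in which changing bonds share an atom and leaves out all else in a structure; in size the members go up to 9 non-hydrogen atoms.

The single reactant, `C[NH:5][C:1](=O)[CH:4](N)N`, is an amide. Its carbonyl carbon C1 bears the oxygen, the nitrogen N5 and the carbon C4. Besides its bond to C1, N5 carries a methyl group and the hydrogen H5. Besides its bond to C1, C4 carries two amino groups and one hydrogen of its own. N5 and C4 are not bonded to each other in the reactant: both stand on C1, and H5 changes its partner between them. The N5-H5 bond breaks and the C4-H5 bond forms. The C4-C1 bond breaks in the same step, and N5-C1 rises to a double bond. At the saddle point, H5, N5, C1 and C4 make up the ring of four reacting atoms. The step yields two molecules. In `N[CH2:4]N`, diaminomethane, C4 bears the former H5 in the place of C1. In `C[N:5]=[C:1]=O`, methyl isocyanate, C1 has two neighbours, doubly bonded to N5 and to the oxygen.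

The two barriers are taken from the minimum at the reactant end of the path; one level serves throughout, B3LYP-D3(BJ)/def2-SVP in the gas phase, for geometries and harmonic frequencies too; in this class one molecule passes through the saddle point. Zero-point energy is what a molecule's vibrations keep at absolute zero; a barrier takes in its change from starting point to saddle point. -6.0 kcal/mol: that is the correction of this step, whose barrier is 91.1 kcal/mol in electronic energy and 85.1 kcal/mol with zero-point energy. Counted over 163 of the class's steps, the correction has a median of -5.1 kcal/mol; the middle four fifths reach from -6.6 kcal/mol to -3.5 kcal/mol; the step told here lies inside that range. An estimate for a further step of the class: its electronic barrier with 5.1 kcal/mol taken off, give or take 1.6 kcal/mol; at least four counted steps in five bear that out. Here: 86.0 kcal/mol with the median correction, 85.1 kcal/mol by the calculation: 0.9 kcal/mol apart, inside the margin.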